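We begin with the groups around the reacting atoms in `Brc1ccc(-c2cccc([C:7]3=[CH:3][C:4](=[O:10])[C:2](=[O:8])[O:1]3)c2)cc1>>Brc1ccc(-c2cccc([C:7]([CH:3]=[C:4]=[O:10])=[O:1])c2)cc1.[C-:2]#[O+:8]`. On the left stands a five-membered ring made of O1, C2, C4, C3 and C7. C2 sits between the ring oxygen O1 and C4, and it carries O8 outside the ring. C4 carries O10, C3 bears one hydrogen, and C7 carries an aryl group, a phenyl ring with a bromophenyl group on it. The step drawn here, read from left to right, is a loss of carbon monoxide from a furan-2,3-dione to an alpha-oxoketene.

Two bonds break, O1-C2 and C2-C4, and C2 is the atom common to both. C2 leaves with O8 as carbon monoxide, and C2-O8 rises to a triple bond. In the open chain that remains, O1-C7 rises to a double bond, C3-C7 drops to a single bond and C4-C3 rises to a double bond.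

So we have three questions for the board. How high is the saddle point on this path? What is the reaction energy between the two sides? And how far do these numbers differ from one level to the next?

The saddle point and the minima on both sides come from optimisation at B3LYP-D3(BJ)/def2-SVP, and the other two levels are single points on those structures. What follows is electronic energy at B3LYP-D3(BJ)/def2-SVP in the gas phase wherever nothing else is named, with each barrier counted from the reactant at its lowest located minimum. For the climb to the saddle point, the calculation arrives at a barrier in electronic energy above the reactant at its lowest located minimum at B3LYP-D3(BJ)/def2-SVP in the gas phase that comes to 28.3 kcal/mol. The two sides of the drawn equation come out with a reaction energy of 22.2 kcal/mol in electronic energy between the separate, relaxed molecules of the two sides at B3LYP-D3(BJ)/def2-SVP in the gas phase.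

We keep the structures, and the saddle point now comes with a barrier in electronic energy above the reactant at its lowest located minimum at B3LYP/6-31G(d)//B3LYP-D3(BJ)/def2-SVP in the gas phase that comes to 27.6 kcal/mol. Going from B3LYP-D3(BJ)/def2-SVP to B3LYP/6-31G(d)//B3LYP-D3(BJ)/def2-SVP, in electronic energy in the gas phase, moves the barrier, counted from the reactant at its lowest located minimum, by 0.7 kcal/mol, which counts as about the same. The two sides now come with a reaction energy of 19.5 kcal/mol in electronic energy between the separate, relaxed molecules of the two sides at B3LYP/6-31G(d)//B3LYP-D3(BJ)/def2-SVP in the gas phase.

Last on the board, again on the same structures, the saddle point carries a barrier in electronic energy above the reactant at its lowest located minimum at M06-2X/6-31G(d)//B3LYP-D3(BJ)/def2-SVP in the gas phase that comes to 30.8 kcal/mol. Going from B3LYP-D3(BJ)/def2-SVP to M06-2X/6-31G(d)//B3LYP-D3(BJ)/def2-SVP, in electronic energy in the gas phase, raises the barrier, counted from the reactant at its lowest located minimum, by 2.5 kcal/mol. For the two sides we write down a reaction energy of 20.0 kcal/mol in electronic energy between the separate, relaxed molecules of the two sides at M06-2X/6-31G(d)//B3LYP-D3(BJ)/def2-SVP in the gas phase.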